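In `[Cl:9][C:1][Cl:2].O=[N+]([O-])c1cccc([C:3]#[C:7]c2ccccc2)c1>>O=[N+]([O-])c1cccc([C:3]2=[C:7](c3ccccc3)[C@@:1]2([Cl:9])[Cl:2])c1`, two chlorine atoms, Cl9 and Cl2, sit on the carbene carbon C1, a phenyl group sits on the alkyne carbon C7, and an aryl ring sits on the alkyne carbon C3, with a nitro group at the meta position of that ring. As drawn, from left to right, this step is an addition of a singlet carbene to an alkyne (a cyclopropene forms). The left side holds two molecules. The first, `[Cl:9][C:1][Cl:2]`, is dichlorocarbene, whose carbon C1 has two bonds and carries no hydrogen. The second, `O=[N+]([O-])c1cccc([C:3]#[C:7]c2ccccc2)c1`, is an unsymmetrical diarylalkyne, in which a triple bond joins C3 and C7. The right side holds one molecule, `O=[N+]([O-])c1cccc([C:3]2=[C:7](c3ccccc3)[C:1]2([Cl:9])[Cl:2])c1`. This product contains a three-membered ring. The new bonds are C1-C3 and C1-C7, and both end at the carbene carbon, which closes the ring. C3-C7, a triple bond on the left, is a double bond on the right. The drawing shows no bond broken between the two sides. The carbon C1, with two bonds on the left, has four on the right: the two to chlorine and the two new ones. Each alkyne carbon, C3 and C7, takes on C1 as one new neighbour in the same step. The aryl groups on C3 and C7 differ, so C1-C3 and C1-C7 are inequivalent bonds.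

Both reaction energies are differences between the separate, relaxed molecules of the two sides, product side less reactant side; geometries, harmonic frequencies and energies are all computed at B3LYP-D3(BJ)/def2-SVP in the gas phase; in this class two molecules become one; free energies are for ideal gases at 298.15 K, each species at 1 atm. The electronic reaction energy of this step, -75.7 kcal/mol, becomes -59.8 kcal/mol in free energy: the correction amounts to +15.9 kcal/mol. By itself the entropy term is +13.1 kcal/mol: of two molecules' translation and rotation only one molecule's is left in the product; the rest of the correction, +2.8 kcal/mol, is zero-point energy and thermal enthalpy. Class aside, over 22,021 computed steps in which two molecules become one, none larger than 28 non-hydrogen atoms, the median correction is +18.1 kcal/mol, four in five from +16.1 kcal/mol to +19.7 kcal/mol; where no class is known, add 18.1 kcal/mol to the electronic reaction energy and keep a margin of 2.0 kcal/mol. That count is mostly of cycloadditions, though, and a whole class of any kind can lie outside its margin, often at about 15 kcal/mol. The 239 steps counted for this class have their median correction at +16.0 kcal/mol, and four in five of the corrections lie between +15.2 kcal/mol and +16.9 kcal/mol; this step's own correction lies inside that range. For a further step of the class: add 16.0 kcal/mol to its electronic reaction energy to obtain the one in free energy; margin 0.9 kcal/mol, as far as that range reaches from the median; such a margin covers the correction alone and says nothing of how accurate either reaction energy is. For this step the count of molecules alone leads to -57.6 kcal/mol, the calculation to -59.8 kcal/mol: a gap of 2.2 kcal/mol, outside the count's margin of 2.0 kcal/mol. With the class known, -75.7 kcal/mol plus 16.0 kcal/mol comes to -59.7 kcal/mol, which leaves 0.1 kcal/mol to the computed -59.8 kcal/mol, inside the class's margin of 0.9 kcal/mol; of the two the class's rule lands nearer.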